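In `COC(=O)[N-:3][N+:6](C)=[CH2:2]` a methoxycarbonyl group sits on N3, the nitrogen with the formal negative charge, while N6, with the formal positive charge, carries a methyl group and is double-bonded to the methylene carbon C2. In `CN(C)[CH:8]=[CH2:1]` a dimethylamino group and one hydrogen sit on C8, which is double-bonded to the methylene carbon C1. The product side is the single molecule `COC(=O)[N:3]1[N:6](C)[CH2:2][C@H:8](N(C)C)[CH2:1]1`, a saturated five-membered ring of two adjacent nitrogens and three carbons. The step drawn here, read from left to right, is a 1,3-dipolar cycloaddition of an azomethine imine to an alkene. Two bonds are new on the product side. C2-C8 forms between the methylene end of the azomethine imine and the alkene carbon that bears the dimethylamino group, and N3-C1 forms between the nitrogen that bears the methoxycarbonyl group and the methylene end of the alkene. The double bond C2-N6 drops to a single bond, and the double bond C8-C1 drops to a single bond. The formal charges on N3 and N6 are gone from the drawing of the product. C8 is a stereocentre in the product, drawn with one configuration, and its four substituents are hydrogen, the dimethylamino group, C2 and C1. The two levels differ in how the energy is computed, not in the structures: the geometries are those of B3LYP-D3(BJ)/def2-SVP; by reaction energy is meant the difference between the separate, relaxed molecules of the two sides; electronic energies in the gas phase are used throughout. For this step the calculation gives a reaction energy of -42.5 kcal/mol at B3LYP-D3(BJ)/def2-SVP and of -33.5 kcal/mol at B3LYP-D3(BJ)/def2-TZVP, a shift of +9.0 kcal/mol. Within the class, over 238 counted steps, the median shift is +8.8 kcal/mol and eight of ten fall between +8.0 kcal/mol and +10.1 kcal/mol; this step, one of those counted, lies inside that span. Given a further step of the class, the estimate of the reaction energy at B3LYP-D3(BJ)/def2-TZVP is the value at B3LYP-D3(BJ)/def2-SVP plus 8.8 kcal/mol, allowing 1.3 kcal/mol (how far that span reaches from its median); the margin is on the shift between the two levels alone, not on how accurate either level is. Worked on this step, -42.5 kcal/mol plus 8.8 kcal/mol makes -33.7 kcal/mol; at B3LYP-D3(BJ)/def2-TZVP the calculation gives -33.5 kcal/mol, a gap of 0.2 kcal/mol, inside the margin. This step's reaction energy is better taken from ωB97M-V/def2-TZVP, which on the same geometries gives -45.3 kcal/mol.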